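The forecaster saw the two drawn molecules, the product, the list of bonds that change and the shape of the transition state; it saw no energy, no length and no bond order from the calculation. The reaction is `Cl/[CH:1]=[CH:5]/[CH:8]=[CH2:9].COC(=O)[CH:4]=[CH2:7]>>COC(=O)[C@@H:4]1[C@@H:1](Cl)[CH:5]=[CH:8][CH2:9][CH2:7]1`. In the naming used below, partner A is `[CH2:9]=[CH:8]/[CH:5]=[CH:1]/Cl`, which bears C1, C5, C8 and C9, and partner B is `[CH2:7]=[CH:4]C(=O)OC`, which bears C4 and C7. As drawn, chlorine sits on C1 at one end of the four-carbon chain, and C9 at the other end is a methylene carbon. In the ester, C4 carries the ester group and C7 is the methylene end. Two bonds form, C9-C7 and C1-C4, and a six-membered carbocycle results in which chlorine and the ester group stand on neighbouring carbons. The transition state is exo, and its reacting atoms form a ring of six atoms.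

The forecaster reasoned that the ester group pulls electron density out of the alkene and should make C7 the electrophilic end. It thought that chlorine donates weakly into the chain, so that C9 should be the nucleophilic terminus. From this pairing the forecaster expected C9-C7 to be the stronger partial bond at the transition state and C1-C4 to be still long. The forecaster argued that bringing two substituted carbons close would be resisted until the approach is far on. It also thought that chlorine would weaken the chain's ability to donate and would slow the reaction against an unsubstituted chain. The forecaster concluded that the barrier should be of middling height. Since both forming bonds would still be much longer than single bonds, the forecaster expected an early transition state.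

The geometry of the saddle point comes before any energy. For the bond between the two methylene carbons, the optimised structure has a C9-C7 distance of 2.07 Å at the transition state. The forecast of 2.12 Å for C9-C7 is 0.05 Å longer than the calculated value and counts as a hit. The contact between the two substituted carbons appears with a C1-C4 distance of 2.48 Å. On that second contact, the forecast of 2.50 Å for C1-C4 is 0.02 Å longer than the calculated value and counts as a hit. For reference, the finished ring shows a C9-C7 distance of 1.53 Å at the product end of the path and a C1-C4 distance of 1.53 Å.

How far the bonding has changed is a separate question from the distances, and it needs a definition: by bond order is meant the Wiberg bond order in the IAO basis, by charge the IAO charge, at B3LYP-D3(BJ)/def2-SVP. On this measure, the bond order of C9-C7 at the transition state, 0.45, is larger than that of C1-C4, 0.25. The chain of partner A is described by C9-C8 with a bond order of 1.45 at the transition state, C8-C5 with a bond order of 1.37 and C5-C1 with a bond order of 1.52. The alkene of partner B appears as C7-C4 with a bond order of 1.46. Averaged over the new bonds, the two forming bonds have made 35% of their change in bond order on average. As to where the saddle point lies, the blind forecast that the transition state would be early holds: the saddle point is early.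

The electron flow between the molecules can be read from the fragment charges: partner A has given up 0.08 e of charge at the transition state. The frontier orbitals give the corresponding comparison, in which the gap from the HOMO of partner A to the LUMO of partner B at B3LYP-D3(BJ)/def2-SVP, 5.0 eV, is smaller than the gap from the HOMO of partner B to the LUMO of partner A at B3LYP-D3(BJ)/def2-SVP, 6.4 eV.

What remains is the height of the saddle point, and a convention is needed: unless something else is named, an energy here is an electronic energy at ωB97M-V/def2-TZVP on geometries from B3LYP-D3(BJ)/def2-SVP in the gas phase, and a barrier is counted from the separated molecules. Splitting the climb into parts, the computation assigns an electronic distortion energy of partner A of 18.0 kcal/mol at B3LYP-D3(BJ)/def2-SVP in the gas phase and an electronic distortion energy of partner B of 9.5 kcal/mol at B3LYP-D3(BJ)/def2-SVP in the gas phase. Against these stands an electronic interaction energy of -18.2 kcal/mol between the two distorted partners at the transition state at B3LYP-D3(BJ)/def2-SVP in the gas phase. The whole reaction has a reaction energy in electronic energy between the separate, relaxed molecules of the two sides at ωB97M-V/def2-TZVP//B3LYP-D3(BJ)/def2-SVP in the gas phase that comes to -47.5 kcal/mol. The climb itself comes out as a 16.9 kcal/mol barrier in electronic energy above the separated molecules at ωB97M-V/def2-TZVP//B3LYP-D3(BJ)/def2-SVP in the gas phase. The blind forecast of 19.5 kcal/mol for the barrier in electronic energy above the separated molecules at ωB97M-V/def2-TZVP//B3LYP-D3(BJ)/def2-SVP in the gas phase lies 2.6 kcal/mol over the calculated value.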